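`CCC(=O)[C:1]#[N+:8][S-:6].C1C[C:5](=[O:2])CCO1`

Student: When people quote "the barrier" of a step, what exactly is that number, given that one saddle point seems to carry several?

Tutor: Let us take one step and start from its bonds: C1-C5 and S6-O2 are the two that have to be made, in this reaction: `CCC(=O)[C:1]#[N+:8][S-:6].C1C[C:5](=[O:2])CCO1>>CCC(=O)[C:1]1=[N:8][S:6][O:2][C:5]12CCOCC2`. Read the left side atom by atom. C1 carries a carbonyl group with an ethyl chain, and it is triple-bonded to N8. N8 bears the positive charge and is joined to S6, which bears the negative one. The partner is a six-membered ring holding one ether oxygen and a ketone group. Its carbonyl carbon is C5 and its carbonyl oxygen is O2. Now the right side. C1-C5 forms, and S6-O2 forms. C5-O2 drops to a single bond, and C1-N8, triple on the left, is drawn double on the right. The new ring holds C1, N8, S6, O2 and C5, and C5 is shared with the old ring.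

As drawn, from left to right, this step is a 1,3-dipolar cycloaddition of a nitrile sulfide to a carbonyl group. This way round is one of two ways in which these two partners could add; calculation alone does not settle which way such partners take in an experiment.

Two questions stand open. How high is the saddle point on the way from the left side to the right? And how far does that figure move when only the level of the calculation changes?

A barrier needs a reference and a method before it is a number. One convention, then: unless something else is named, barriers are counted from the separated molecules and given in electronic energy, in the gas phase, at ωB97M-V/def2-TZVP//B3LYP-D3(BJ)/def2-SVP. The calculation places this step at a 19.6 kcal/mol barrier above the separated molecules, in electronic energy at ωB97M-V/def2-TZVP//B3LYP-D3(BJ)/def2-SVP in the gas phase.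

Now hold the structures still and let only the level vary. The energy is worked out anew on the same saddle point and the same minima. The barrier in electronic energy above the separated molecules in the gas phase, always with the saddle point and the minima on both sides as optimised at B3LYP-D3(BJ)/def2-SVP, comes to 14.7 kcal/mol at B3LYP-D3(BJ)/def2-SVP, 14.5 kcal/mol at B3LYP-D3(BJ)/6-31G(d), 13.9 kcal/mol at PBE0-D3(BJ)/def2-SVP, 21.1 kcal/mol at ωB97X-D/6-311+G(d,p) and 19.6 kcal/mol at ωB97M-V/def2-TZVP. All five figures belong to one saddle point.

Next, set them against the level that produced the geometries. Keep the functional and swap the basis set: going from B3LYP-D3(BJ)/def2-SVP to B3LYP-D3(BJ)/6-31G(d)//B3LYP-D3(BJ)/def2-SVP, in electronic energy in the gas phase, moves the barrier, counted from the separated molecules, by 0.2 kcal/mol: the two values count as about the same. Swap the functional and keep the basis set: going from B3LYP-D3(BJ)/def2-SVP to PBE0-D3(BJ)/def2-SVP//B3LYP-D3(BJ)/def2-SVP, in electronic energy in the gas phase, moves the barrier, counted from the separated molecules, by 0.8 kcal/mol: the two values count as about the same. Swap both: going from B3LYP-D3(BJ)/def2-SVP to ωB97X-D/6-311+G(d,p)//B3LYP-D3(BJ)/def2-SVP, in electronic energy in the gas phase, raises the barrier, counted from the separated molecules, by 6.4 kcal/mol.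

Where does the step lead?

The calculation reports a reaction energy that comes to -9.0 kcal/mol between the minima at the two ends of the path, in electronic energy at B3LYP-D3(BJ)/def2-SVP in the gas phase. The path shows a reaction energy that comes to -23.4 kcal/mol between the minima at the two ends of the path, in electronic energy at ωB97M-V/def2-TZVP//B3LYP-D3(BJ)/def2-SVP in the gas phase.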